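`CC(C)(CC#N)[c:5]1[n:3][s:4][c:1](=O)[o:6]1`

The question is this: in the step at hand, which bonds are gone on the product side, which are new, and what stands at the atoms that carry them?

The ring carbon C5 of `CC(C)(CC#N)[c:5]1[n:3][s:4][c:1](=O)[o:6]1` bears a carbon with two methyl groups and a methylene group, and that methylene group carries the cyano group; the ring carbon C1 bears a carbonyl oxygen. The product side holds `CC(C)(CC#N)[C:5]#[N+:3][S-:4]` and `O=[C:1]=[O:6]`. As drawn, from left to right, this step is a loss of carbon dioxide from a 1,3,4-oxathiazol-2-one to a nitrile sulfide.

The ring of the reactant has five atoms. Within it, C5 has N3 and O6 as neighbours, and C1 has S4 and O6. Two bonds break, C5-O6 and S4-C1. The product side shows no new bond between atoms that were unbonded in the reactant. In the open-chain product, C5-N3 is drawn as a triple bond, and the only other partner of C5 is the carbon with the two methyl groups. N3 carries a formal positive charge and S4 a formal negative charge, and S4 is bonded to N3 alone. In the carbon dioxide, C1-O6 is a double bond, and the carbonyl oxygen is the second oxygen on C1. Neither product holds a ring.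

Reaction energies are differences between the separate, relaxed molecules of the two sides; the two levels differ in how the energy is computed, not in the structures: the geometries are those of B3LYP-D3(BJ)/def2-SVP; the energies are electronic, in the gas phase. This step's reaction energy is 17.6 kcal/mol at B3LYP-D3(BJ)/def2-SVP and 14.1 kcal/mol at B3LYP-D3(BJ)/def2-TZVP; the shift is -3.5 kcal/mol. For this class (261 counted steps), the shift has its median at -2.9 kcal/mol; -3.2 kcal/mol to -2.2 kcal/mol holds eight of ten; this step is among those counted and lies under that span. For a further step of this class, the estimate of the reaction energy at B3LYP-D3(BJ)/def2-TZVP is the value at B3LYP-D3(BJ)/def2-SVP less 2.9 kcal/mol; 0.7 kcal/mol is the margin, as far as that span reaches from the median; that margin is on the change of level alone. For this step the rule yields 17.6 kcal/mol less 2.9 kcal/mol, that is 14.7 kcal/mol, where B3LYP-D3(BJ)/def2-TZVP gives 14.1 kcal/mol; the difference, 0.6 kcal/mol, is inside the margin; a step beyond the span's end nearer the median can still lie inside the margin, which is the span's longer side.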